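Question: how high is the barrier of the step `FC(F)(F)[C:5](=[CH2:3])[N-:9][N+:8]#[C:4]C1CC1>>FC(F)(F)[C:5]1=[N:9][N:8]=[C:4](C2CC2)[CH2:3]1` at each of several levels of theory, and what reaction energy stands beside it?

The one bond that has to be made is C4-C3, joining the carbon that bears the cyclopropyl group to the methylene end. No bond has to be broken outright, yet the bonds along the chain are redrawn. C5-C3 drops to a single bond. N9-C5 rises to a double bond. C4-N8, drawn as a triple bond in the reactant, ends as a double bond. The product holds a five-membered ring of C5, N9, N8, C4 and C3, with the trifluoromethyl group on C5 and the cyclopropyl group on C4, and the formal charges of N8 and N9 are gone.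

The step drawn here, read from left to right, is a 1,5-electrocyclisation of an N-vinyl nitrile imine.

Three things are open. How high is the saddle point of this ring closure? How much energy does the closure release? How far apart do the levels put these two numbers?

The saddle point and the minima on both sides were optimised at B3LYP-D3(BJ)/def2-SVP, and each further level below is a single point on those structures. From here on, unless the sentence names something else, read every energy as electronic energy at B3LYP-D3(BJ)/def2-SVP in the gas phase and every barrier as measured from the reactant at its lowest located minimum. The ring closure has to pass a barrier of 18.5 kcal/mol in electronic energy above the reactant at its lowest located minimum at B3LYP-D3(BJ)/def2-SVP in the gas phase. Closing the ring comes with a -36.4 kcal/mol reaction energy in electronic energy between the reactant and the product, each at its lowest located minimum at B3LYP-D3(BJ)/def2-SVP in the gas phase.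

Take the basis set first, with the functional kept. What are the two numbers at B3LYP-D3(BJ)/6-31G(d)? The ring closure now has a barrier of 16.7 kcal/mol in electronic energy above the reactant at its lowest located minimum at B3LYP-D3(BJ)/6-31G(d)//B3LYP-D3(BJ)/def2-SVP in the gas phase. Beside it stands a -39.8 kcal/mol reaction energy in electronic energy between the reactant and the product, each at its lowest located minimum at B3LYP-D3(BJ)/6-31G(d)//B3LYP-D3(BJ)/def2-SVP in the gas phase. In electronic energy in the gas phase, the change from B3LYP-D3(BJ)/def2-SVP to B3LYP-D3(BJ)/6-31G(d)//B3LYP-D3(BJ)/def2-SVP lowers the barrier, counted from the reactant at its lowest located minimum, by 1.8 kcal/mol.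

Then comes another functional on the basis set of the geometry's own level, ωB97X-D/def2-SVP. Here the ring closure has to pass a barrier of 17.3 kcal/mol in electronic energy above the reactant at its lowest located minimum at ωB97X-D/def2-SVP//B3LYP-D3(BJ)/def2-SVP in the gas phase. The closed ring comes with a -44.9 kcal/mol reaction energy in electronic energy between the reactant and the product, each at its lowest located minimum at ωB97X-D/def2-SVP//B3LYP-D3(BJ)/def2-SVP in the gas phase. In electronic energy in the gas phase, the change from B3LYP-D3(BJ)/def2-SVP to ωB97X-D/def2-SVP//B3LYP-D3(BJ)/def2-SVP lowers the barrier, counted from the reactant at its lowest located minimum, by 1.2 kcal/mol.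

Keeping this functional, exchange the basis set, which leads to ωB97X-D/def2-TZVP. The calculation now has a barrier of 15.6 kcal/mol in electronic energy above the reactant at its lowest located minimum at ωB97X-D/def2-TZVP//B3LYP-D3(BJ)/def2-SVP in the gas phase. With it goes a -45.8 kcal/mol reaction energy in electronic energy between the reactant and the product, each at its lowest located minimum at ωB97X-D/def2-TZVP//B3LYP-D3(BJ)/def2-SVP in the gas phase. In electronic energy in the gas phase, the change from B3LYP-D3(BJ)/def2-SVP to ωB97X-D/def2-TZVP//B3LYP-D3(BJ)/def2-SVP lowers the barrier, counted from the reactant at its lowest located minimum, by 2.9 kcal/mol.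

A third functional remains, on that same basis set: PBE0-D3(BJ)/def2-TZVP. What are the two numbers there? The ring closure has a barrier of 15.2 kcal/mol in electronic energy above the reactant at its lowest located minimum at PBE0-D3(BJ)/def2-TZVP//B3LYP-D3(BJ)/def2-SVP in the gas phase. Beside it stands a -43.6 kcal/mol reaction energy in electronic energy between the reactant and the product, each at its lowest located minimum at PBE0-D3(BJ)/def2-TZVP//B3LYP-D3(BJ)/def2-SVP in the gas phase. In electronic energy in the gas phase, the change from B3LYP-D3(BJ)/def2-SVP to PBE0-D3(BJ)/def2-TZVP//B3LYP-D3(BJ)/def2-SVP lowers the barrier, counted from the reactant at its lowest located minimum, by 3.3 kcal/mol.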